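`CO/[C:8](=[CH:7]/[N-:3][N+:9]#[C:10]C)[CH3:1]`

Notes to self on this shift. Two bonds to keep an eye on: H1-C10 has to form and H1-C1 has to break, in `CO/[C:8](=[CH:7]/[N-:3][N+:9]#[C:10]C)[CH3:1]>>CO[C:8](/[CH:7]=[N:3]\[N:9]=[CH:10]\C)=[CH2:1]`. As drawn, from left to right, this step is a [1,6] shift of hydrogen from a methyl group, cis to the dipole on the far carbon of the vinyl group, to the nitrile carbon of an N-vinyl nitrile imine, giving an azine. This shift is one of two rival steps of this nitrile imine, and this calculation does not show it to beat the other, ring closure to a 4H-pyrazole.

Reading the left side: C8 carries the methoxy group and the methyl carbon C1, and it is double-bonded to C7. C7 holds N3, which bears the formal minus charge; N3 is joined to N9, which bears the formal plus charge; N9 is triple-bonded to C10, and C10 carries the other methyl group. On the right side, C1 is a methylene end: C1-C8 rises to a double bond, C8-C7 drops to a single bond, and C7-N3 rises to a double bond. N9-C10 is drawn triple on the left and double on the right. The right side carries no formal charges. Counting hydrogens: C1 holds three on the left and two on the right, C10 holds none on the left and one on the right. The atoms C1, C8, C7, N3, N9 and C10 make a chain of six, with H1 moving between its two ends. Neither side of the drawing holds a ring. The methoxy group stays on C8 and the methyl group stays on C10.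

For these notes, unless the sentence names something else, read every energy as electronic energy at B3LYP-D3(BJ)/def2-SVP in the gas phase and every barrier as measured from the minimum at the reactant end of the path. Also, by bond order is meant the Wiberg bond order in the IAO basis.

Take H1 on its two bonds: 2% into the stretch of the path in which the bonds change, the electronic energy at B3LYP-D3(BJ)/def2-SVP in the gas phase stands at 8.1 kcal/mol above the minimum at the reactant end of the path; H1-C10 is 2.01 Å long (bond order 0.05), H1-C1 is 1.11 Å long (0.90).

Where does the transition state lie? The transition state lies at 55% of the stretch of the path in which the bonds change.

How high does it stand? The calculation gives a barrier of 20.2 kcal/mol above the minimum at the reactant end of the path, in electronic energy at B3LYP-D3(BJ)/def2-SVP in the gas phase. Beside it stands a barrier of 21.8 kcal/mol above the minimum at the reactant end of the path, in electronic energy at ωB97M-V/def2-TZVP//B3LYP-D3(BJ)/def2-SVP in the gas phase.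

How far have H1-C1 and H1-C10 changed at that point? The two forming and breaking bonds have made 48% of their change in bond order at the transition state, on average: by that measure (under 40% early, over 60% late) it is central; where it lies on the way, in per cent of the stretch, is another measure. The path runs in one stage.

Next look at H1-C10 and H1-C1 again: 74% into the stretch of the path in which the bonds change, the electronic energy at B3LYP-D3(BJ)/def2-SVP in the gas phase stands at 12.7 kcal/mol above the minimum at the reactant end of the path; H1-C10 is 1.13 Å long (bond order 0.78), H1-C1 is 1.71 Å long (0.14).

At 74% of that stretch the path is not yet at its end: the energy there lies 31.9 kcal/mol above the minimum at the product end of the path. The step has a reaction energy that comes to -19.2 kcal/mol between the minima at the two ends of the path, in electronic energy at B3LYP-D3(BJ)/def2-SVP in the gas phase. On the same geometries the more reliable ωB97M-V/def2-TZVP gives this step a reaction energy of -26.6 kcal/mol.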